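Question: for the step `[CH:3]#[N+:6][S-:4].[CH:2]#[CH:8]>>[cH:3]1[n:6][s:4][cH:8][cH:2]1`, which bonds change, and how high is the barrier on the way from the two partners to the ring?

Start with the structures. In `[CH:3]#[N+:6][S-:4]` three heavy atoms form an open chain. C3 carries one hydrogen and no other group, and it is tied to N6 by a triple bond. N6 stands in the middle, bears the formal positive charge and carries no hydrogen. S4 sits next to N6 at the other end of the chain, bears the formal negative charge and has no further neighbour. In `[CH:2]#[CH:8]` the two carbons C2 and C8 are joined by a triple bond, and each carries one hydrogen. No substituent sits on any of these atoms, so hydrogen is the one group to name. The two carbons of this partner are alike as drawn, so the labels C2 and C8 mark no difference, and a single ring can arise from the pair.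

That ring is `[cH:3]1[n:6][s:4][cH:8][cH:2]1`: five members, running C3, N6, S4, C8, C2 and back to C3, with nitrogen and sulfur adjacent. Across the arrow, the two ends of the chain are the atoms that find new partners. C3-C2 forms at one end, S4-C8 forms at the other, and both new bonds belong to the same step. N6 gains no new neighbour and stays between C3 and S4. Each carbon keeps its hydrogen, nothing leaves, and no bond breaks. The formal charges on N6 and S4 are gone from the product as drawn.

How high is the barrier to this ring closure? No structure was relaxed in a solvent: each number there rests on single points at the gas-phase geometries and is set against the gas phase; energies are electronic, at B3LYP-D3(BJ)/def2-SVP, the barrier counted from the complex of the two partners; 0.5 kcal/mol or less counts as about the same. For this ring closure the calculation finds a barrier of 9.9 kcal/mol in the gas phase. For acetonitrile, the conductor-like model raises the barrier by 1.0 kcal/mol; SMD raises it by 0.5 kcal/mol: the second counts as about the same as in the gas phase. For toluene, the conductor-like model raises the barrier by 0.6 kcal/mol; SMD raises it by 0.3 kcal/mol: the second counts as about the same as in the gas phase. In the conductor-like model the barrier comes out about the same in acetonitrile and in toluene: 0.4 kcal/mol apart. By charge is meant the IAO charge. The labelled atoms are, as drawn, C3, N6 and S4 of the chain and C2 and C8 of the two-carbon partner: C3-C2 and S4-C8 form, while C3-N6 and C2-C8, each triple in the reactants, stand as ring bonds in the product. Signs aside, the labelled atoms bear about as much charge at the transition state as at the reactant end of the path. Of every 100 steps computed alike whose labelled atoms bear about as much charge, signs aside, at the transition state, acetonitrile in the conductor-like model lowers the barrier in 51, leaves it about the same in 33 and raises it in 16: this step is one of the 16 with the higher barrier; in SMD acetonitrile leaves this step's barrier about the same.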